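`C1C[C@H:7]2[N:6]=[N:4][C@@H:3]1[CH:5]=[N:1]2>>C1C[CH:7]=[N:1][CH:5]=[CH:3]1.[N:4]#[N:6]`

`O=[N+]([O-])[C@@H]1C[C@H:7]2[N:6]=[N:4][C@@H:3]1[CH:5]=[N:1]2>>O=[N+]([O-])[C@@H]1C[CH:7]=[N:1][CH:5]=[CH:3]1.[N:4]#[N:6]`

Each of the two reactions drawn here, read from left to right, is a retro-Diels-Alder loss of dinitrogen from the bridged adduct of an azine and an alkene or allene.

In the hydrogen member and the nitro member alike, the reacting core stays the same: a bridged bicycle with C3 and C7 as its two bridgeheads. Three bridges of two atoms each join them: the nitrogen pair N4 and N6, the imine pair C5 and N1, and a saturated two-carbon link. Two bonds break, C3-N4 and N6-C7, and no bond forms between atoms that were unconnected. In the same step, N4-N6 becomes the triple bond of dinitrogen, C3-C5 and C7-N1 each rise to a double bond, and N1-C5 drops to a single bond.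

The one change between the members lies in the saturated link. In the hydrogen member, both of its carbons are methylene groups. In the nitro member, the link carbon bonded to C7 is still a methylene group, and the link carbon bonded to C3 carries a nitro group. That carbon is no reacting atom itself; it stands next to C3, which gives up its bond to N4. Each reaction yields dinitrogen and a single ring of five carbons and one nitrogen. The nitro member's ring keeps the nitro group on the carbon next to C3.

At 1.0 kcal/mol or less a gap counts as too close to call; the zero of both barriers is the reactant at its lowest located minimum; the geometries come from the gas phase for both media; the numbers compared are electronic energies at B3LYP-D3(BJ)/def2-SVP.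

For the hydrogen member the barrier in the gas phase is 7.7 kcal/mol, for the nitro member it is 6.6 kcal/mol, a gap of 1.1 kcal/mol with the nitro member as the lower.

The hydrogen member comes to a barrier of 9.7 kcal/mol in a conductor-like polarizable continuum model of acetonitrile, the nitro member to one of 8.3 kcal/mol; the gap is 1.4 kcal/mol, and the lower barrier is the nitro member's.

Going from the gas phase to the conductor-like model of acetonitrile, the barrier of the hydrogen member moves by +2.0 kcal/mol, that of the nitro member by +1.7 kcal/mol; the gap, the nitro member's barrier less the hydrogen member's, goes from -1.1 kcal/mol to -1.4 kcal/mol: a move of 0.3 kcal/mol.

Among 416 counted pairs that 385 reactions of the class form, 1.7 kcal/mol is the median size of a barrier's move and 0.1 kcal/mol that of a gap's; eight of ten gaps move by 0.3 kcal/mol or less; the order that is called in the gas phase, in 71 pairs, stands in the conductor-like model of acetonitrile in 44, is turned round in none and is too close to call in 27; this pair is among those counted.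

With a further pair of the class in view, the gap in the conductor-like model of acetonitrile is usually found within 0.3 kcal/mol of the gap in the gas phase; a single barrier is another matter: its median move, 1.7 kcal/mol, is at least twice the gap's, 0.1 kcal/mol; these numbers leave aside how near the continuum model comes to the truth.

For this pair the gap's move is 0.3 kcal/mol: within the 0.3 kcal/mol that covers eight cases of ten; the nitro member has the lower barrier in the gas phase and in the conductor-like model of acetonitrile alike: the order holds.

How often such an estimate holds was counted on some computed cases of the class; for further cases it may hold less often.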